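`CO[C:6]1=[CH:8][C:5](=O)[C@H:2]1C(F)(F)F>>CO/[C:6]([CH:8]=[C:5]=O)=[CH:2]\C(F)(F)F`

`CO[C:6]1=[CH:8][C:5](=O)[C@H:2]1CC#N>>CO/[C:6]([CH:8]=[C:5]=O)=[CH:2]\CC#N`

As drawn, from left to right, either reaction is an electrocyclic ring opening of a cyclobutenone to a vinylketene.

The single change between the two structures is the group on C2: the trifluoromethyl member carries a carbon with three fluorines there, and the cyanomethyl member carries a methylene bearing a cyano group. Each starting molecule is a four-membered carbon ring. C5 is the ring carbonyl carbon, C6 bears a methoxy group and is double-bonded to C8, which bears a hydrogen, and C2 is the saturated ring carbon, bonded to C5 and C6, with a hydrogen and the varied group on it. In both reactions C5-C2 breaks, and that opens the ring. No new bond joins two atoms that were apart. The drawn order of the bonds along the chain changes: C5-C8 rises to a double bond, C8-C6 drops to a single bond, and C6-C2 rises to a double bond. The varied group stands directly on C2, one end of the bond that breaks. Each product is an open chain with a ketene at one end, C5 and its oxygen, and at the other end C2 with its hydrogen and the varied group; the methoxy group stays on C6.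

At 1.0 kcal/mol or less a gap counts as too close to call; the two barriers have the same kind of zero: the reactant at its lowest located minimum; the level and the medium stay the same throughout: B3LYP-D3(BJ)/def2-SVP, in the gas phase; the geometries come from B3LYP-D3(BJ)/def2-SVP for both kinds of energy, the harmonic frequencies from the same level; a zero-point-corrected energy holds the electronic energy and the zero-point energy of the harmonic vibrations.

The barriers in electronic energy are 22.2 kcal/mol for the trifluoromethyl member and 23.3 kcal/mol for the cyanomethyl member: the two lie 1.1 kcal/mol apart, and the trifluoromethyl member has the lower barrier.

In the zero-point-corrected energy the barrier is 20.5 kcal/mol for the trifluoromethyl member and 21.6 kcal/mol for the cyanomethyl member, a gap of 1.1 kcal/mol with the trifluoromethyl member as the lower.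

The change from electronic energy to the zero-point-corrected energy moves the trifluoromethyl member's barrier by -1.7 kcal/mol and the cyanomethyl member's by -1.7 kcal/mol; the gap, the cyanomethyl member's barrier less the trifluoromethyl member's, stays at +1.1 kcal/mol: unchanged to the tenth.

Among 350 counted pairs that 307 reactions of the class form, the sizes of the moves have these medians: 1.7 kcal/mol for a barrier, 0.1 kcal/mol for a gap; for eight of ten gaps the move is 0.2 kcal/mol or less; of the 237 pairs whose gap is called in electronic energy, the order in the zero-point-corrected energy is the same in 230, the reverse in none and too close to call in 7; the count takes in this pair too.

As for a further pair of this class, carry the gap over from electronic energy to the zero-point-corrected energy unchanged and allow 0.2 kcal/mol, which covers eight cases of ten; the barriers themselves move at least twice as far: 1.7 kcal/mol in the median against 0.1 kcal/mol; the 0.2 kcal/mol comes from the spread of the gaps' moves and says nothing of the error of the harmonic treatment.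

This pair's own move of the gap, 0.0 kcal/mol, lies within the 0.2 kcal/mol that covers eight cases of ten; the pair's order holds: the trifluoromethyl member has the lower barrier in electronic energy and in the zero-point-corrected energy.

How often such an estimate holds was counted on some computed cases of the class; for further cases it may hold less often.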